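In `CCC[CH2:6][OH:9].COC[N:7]=[CH2:4]>>CCC[CH:6]=[O:9].COC[NH:7][CH3:4]`, H6-C4 forms, H9-N7 forms, H6-C6 breaks and O9-H9 breaks. Two hydrogens change partners: H6 passes from carbon to carbon, from C6 to C4, and H9 passes from oxygen to nitrogen, from O9 to N7. C6-O9 rises to a double bond, and C4-N7 drops to a single bond. The drawn structures show what each centre becomes: C6, which carries the propyl chain, ends as the carbon of an aldehyde; C4 ends as a methyl group on N7; and N7, which keeps its methoxymethyl group, ends with the former H9 on it. The step drawn here, read from left to right, is an uncatalysed transfer of two hydrogens from an alcohol to an imine.

The saddle point and the minima on both sides were optimised at B3LYP-D3(BJ)/def2-SVP, and each other level named below is a single point on those geometries. Three questions are open. How high is the barrier at each level? What reaction energy does each level give? How far does the barrier at each single-point level stand from the value at the level of the geometry?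

For these questions, the level is B3LYP-D3(BJ)/def2-SVP in the gas phase, the energies are given in electronic energy and a barrier is counted from the separated molecules, unless something else is named. Beginning from the optimised structures themselves, the calculation gives a barrier of 17.0 kcal/mol at B3LYP-D3(BJ)/def2-SVP in the gas phase, in electronic energy, above the separated molecules. The step as a whole carries a reaction energy of -13.1 kcal/mol at B3LYP-D3(BJ)/def2-SVP in the gas phase, in electronic energy, between the separate, relaxed molecules of the two sides.

The next level keeps the functional and replaces the basis set, with the structures untouched. On those geometries the calculation yields a barrier of 22.7 kcal/mol at B3LYP-D3(BJ)/def2-TZVP//B3LYP-D3(BJ)/def2-SVP in the gas phase, in electronic energy, above the separated molecules. For the step as a whole, the calculation on the same geometries comes to a reaction energy of -11.6 kcal/mol at B3LYP-D3(BJ)/def2-TZVP//B3LYP-D3(BJ)/def2-SVP in the gas phase, in electronic energy, between the separate, relaxed molecules of the two sides. From B3LYP-D3(BJ)/def2-SVP to B3LYP-D3(BJ)/def2-TZVP//B3LYP-D3(BJ)/def2-SVP the barrier, counted from the separated molecules, rises by 5.7 kcal/mol; both barriers are in electronic energy in the gas phase.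

The last level in this series replaces both the functional and the basis set, and again the structures stay as they were optimised. On the same geometries the calculation arrives at a barrier of 25.4 kcal/mol at ωB97X-D/6-311+G(d,p)//B3LYP-D3(BJ)/def2-SVP in the gas phase, in electronic energy, above the separated molecules. For the step as a whole, the calculation on those geometries comes to a reaction energy of -12.5 kcal/mol at ωB97X-D/6-311+G(d,p)//B3LYP-D3(BJ)/def2-SVP in the gas phase, in electronic energy, between the separate, relaxed molecules of the two sides. From B3LYP-D3(BJ)/def2-SVP to ωB97X-D/6-311+G(d,p)//B3LYP-D3(BJ)/def2-SVP the barrier, counted from the separated molecules, rises by 8.4 kcal/mol; both barriers are in electronic energy in the gas phase.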